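The forecaster thought first of the cyano pair on one molecule and the trifluoromethyl group on the other. The step as drawn is `FC(F)(F)/[CH:4]=[CH:2]/[CH:1]=[CH2:5].N#C[C:7](C#N)=[CH2:8]>>N#C[C:7]1(C#N)[CH2:5][CH:1]=[CH:2][C@H:4](C(F)(F)F)[CH2:8]1`. The step drawn here, read from left to right, is a Diels-Alder reaction. Partner A is `[CH2:5]=[CH:1]/[CH:2]=[CH:4]/C(F)(F)F`, which bears C1, C2, C4 and C5, and partner B is `[CH2:8]=[C:7](C#N)C#N`, which bears C7 and C8. C4 bears the trifluoromethyl group, C7 bears both cyano groups, and C5 and C8 are methylene ends. C1 and C2 are the two inner atoms of the four-carbon chain of partner A, and C7 and C8 are the two atoms of the double bond of partner B. C5-C7 and C4-C8 are new bonds, and a ring of six carbon atoms closes, with four atoms from partner A and two from partner B. C1-C2 rises to a double bond, while C5-C1, C2-C4 and C7-C8 each drop to a single bond.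

The forecaster reasoned that partner B would be a very strong acceptor because its cyano groups would pull density from C8. The forecaster concluded that C8 would be the electrophilic site attacked first. The forecaster also reasoned that C7 would become the stabilised anionic centre. C4-C8 should therefore be the shorter of the two forming bonds despite the trifluoromethyl group on C4, and C5-C7 should trail behind it. The forecaster pictured a strongly exothermic step with one bond still long at the saddle point, so it judged the transition state to be early. The forecaster argued that the trifluoromethyl group would withdraw density from C4 and from the whole conjugated system. That would weaken the donor-acceptor match, so the forecaster expected a barrier above that of the unsubstituted parent diene with partner B.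

The optimised saddle point has a single imaginary frequency of 454i cm-1. Of the two forming bonds, the calculation places C4-C8 at 2.04 Å at the transition state. The forecast of 2.12 Å for C4-C8 proved 0.08 Å too long, which counts as a hit. The remaining forming bond appears as C5-C7 at 2.58 Å. The forecast of 2.62 Å for C5-C7 proved 0.04 Å too long, which counts as a hit. The ring as closed has C4-C8 at 1.54 Å at the product end of the path and C5-C7 at 1.56 Å. In the imaginary mode, C4-C8 makes up 75% of the stretching of the two forming bonds in the imaginary mode, and C5-C7 makes up 25% of the stretching of the two forming bonds in the imaginary mode.

For what comes next, by bond order is meant the Wiberg bond order in the IAO basis, by charge the IAO charge, at B3LYP-D3(BJ)/def2-SVP. How far have the bonds come at the saddle point? The structure shows a C4-C8 bond order of 0.48 at the transition state and a C5-C7 bond order of 0.21. C4-C8 stands at 48% of its change in bond order, and C5-C7 stands at 21% of its change in bond order. The two forming bonds have made 35% of their change in bond order on average. The blind forecast that the transition state would be early holds: the saddle point is early. At the transition state, C5-C7 is less advanced than C4-C8, and along the path C4-C8 changes before C5-C7. The path has a single stage. Partner A carries a C1-C2 bond order of 1.36 at the transition state, a C5-C1 bond order of 1.59 and a C2-C4 bond order of 1.40. Partner B carries a C7-C8 bond order of 1.36.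

What do the frontier orbitals show? Partner A has the HOMO of partner A at -7.2 eV at B3LYP-D3(BJ)/def2-SVP and the LUMO of partner A at -1.8 eV at B3LYP-D3(BJ)/def2-SVP. Partner B has the HOMO of partner B at -8.6 eV at B3LYP-D3(BJ)/def2-SVP and the LUMO of partner B at -3.0 eV at B3LYP-D3(BJ)/def2-SVP. The gap from the HOMO of partner A to the LUMO of partner B at B3LYP-D3(BJ)/def2-SVP, 4.2 eV, is smaller than the gap from the HOMO of partner B to the LUMO of partner A at B3LYP-D3(BJ)/def2-SVP, 6.9 eV. Which way does charge move? Partner A has given up 0.19 e of charge at the transition state, and partner B has taken up 0.19 e of charge at the transition state. One end of partner A shows a charge of -0.26 e on C5 at the reactant end of the path and then a charge of -0.21 e on C5 at the transition state. Its other end shows a charge of -0.21 e on C4 at the reactant end of the path and then a charge of -0.16 e on C4 at the transition state. In partner B the path shows a charge of -0.06 e on C7 at the reactant end of the path and then a charge of -0.10 e on C7 at the transition state. Its methylene end shows a charge of -0.19 e on C8 at the reactant end of the path and then a charge of -0.22 e on C8 at the transition state.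

For the energies that come now, unless the sentence names something else, read every energy as electronic energy at ωB97M-V/def2-TZVP on geometries from B3LYP-D3(BJ)/def2-SVP in the gas phase and every barrier as measured from the separated molecules. The step as a whole has a -47.5 kcal/mol reaction energy in electronic energy between the separate, relaxed molecules of the two sides at ωB97M-V/def2-TZVP//B3LYP-D3(BJ)/def2-SVP in the gas phase. At the saddle point, the electronic distortion energy of partner A at B3LYP-D3(BJ)/def2-SVP in the gas phase, 19.0 kcal/mol, is larger than that of partner B, 10.2 kcal/mol. Against this cost stands an electronic interaction energy of -20.3 kcal/mol between the two distorted partners at the transition state at B3LYP-D3(BJ)/def2-SVP in the gas phase. How high is the climb? It appears at the start as an 8.8 kcal/mol barrier in electronic energy above the separated molecules at B3LYP-D3(BJ)/def2-SVP in the gas phase. Next stands a 16.0 kcal/mol barrier in electronic energy above the separated molecules at ωB97M-V/def2-TZVP//B3LYP-D3(BJ)/def2-SVP in the gas phase. The blind forecast of 17.5 kcal/mol for the barrier in electronic energy above the separated molecules at ωB97M-V/def2-TZVP//B3LYP-D3(BJ)/def2-SVP in the gas phase proved 1.5 kcal/mol too high, which counts as a hit.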